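Question: what happens, bond by bond, in the two ring reactions drawn below, and what does the calculation find for each of them and for the two side by side?

The first reaction is `O=[C:3]1C[O:9][CH2:5]1>>O=[CH:3]C[O+:9]=[CH-:5]`, and the second reaction is `[H]/N=[C:1]1/C[CH:4]=[C:6](N)[NH:10]1>>[H]/N=[C:1]1/C[C@@H:4]1/[C:6](N)=[N:10]/[H]`. Each starts from one cyclic molecule and gives one isomer of it. The elements, the ring sizes and the groups on the rings differ.

The first reaction starts from `O=[C:3]1C[O:9][CH2:5]1`, a cyclic ketone. Its ring has four members: the carbonyl carbon C3, the methylene carbon C5, the ether oxygen O9 and a second methylene carbon that carries no label. The carbonyl oxygen stands outside the ring on C3. The molecule has four bonds to hydrogen, two on each methylene carbon, and H5 is one of the two hydrogens on C5. Two bonds break and one forms. C3-C5 breaks, which opens the ring between the carbonyl carbon and its neighbour. C5-H5 breaks and C3-H5 forms: the hydrogen goes from the carbon next to the ether oxygen to the carbonyl carbon. C5-O9, drawn single in the ring, rises to a double bond in the product. At the saddle point three of the four named atoms, C3, C5 and H5, form a ring, and O9 stands outside it. The product `O=[CH:3]C[O+:9]=[CH-:5]` is an open chain. C3 is now the carbon of an aldehyde group and holds the former H5. The unlabelled methylene group links C3 to O9. O9 carries a formal positive charge and a double bond to C5, and C5 carries a formal negative charge and one remaining hydrogen. New at the end are the aldehyde hydrogen and the pair of formal charges on neighbouring atoms; gone is the four-membered ring.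

All barriers here stand at ωB97M-V/def2-TZVP on geometries from B3LYP-D3(BJ)/def2-SVP in the gas phase; each barrier is counted from the minimum at the reactant end of the path. A frequency calculation at B3LYP-D3(BJ)/def2-SVP gives the zero-point and thermal terms; the temperature is 298.15 K. The barrier of the first reaction, kind by kind, in kcal/mol: 66.6 (electronic energy), 64.3 (with zero-point energy), 64.1 (enthalpy), 64.1 (free energy, harmonic, 1 atm), 64.1 (free energy, low modes after Grimme, 1 M).

The second reaction starts from `[H]/N=[C:1]1/C[CH:4]=[C:6](N)[NH:10]1`. Its ring has five members: C1, an unlabelled methylene carbon, C4, C6 and the ring nitrogen N10. C1 holds a double bond to an imine nitrogen outside the ring, and that nitrogen bears one hydrogen. C4 bears one hydrogen and is joined to C6 by a double bond inside the ring. C6 bears an amino group, and N10 bears one hydrogen. The count of bonds to hydrogen comes to seven: one on the imine nitrogen, two on the methylene carbon, one on C4, two on the amino group and one on N10. One bond forms and one breaks. C1-C4 forms across the ring, and N10-C1 breaks. N10-C6 rises to a double bond, and C6-C4 drops to a single bond. At the saddle point the reacting atoms C1, C4, C6 and N10 form a ring of four. The product is `[H]/N=[C:1]1/C[C@@H:4]1/[C:6](N)=[N:10]/[H]`. It holds a three-membered ring of carbon atoms: C1, the methylene carbon and C4. C1 still has its double bond to the imine nitrogen outside the ring. C4 is drawn with a defined configuration and carries C6 as a side group, and C6 holds the amino group and the double bond to N10. New at the end are the three-membered ring and the second imine-type double bond; gone is the five-membered ring.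

From electronic energy to free energy, the second reaction's barrier in kcal/mol reads 68.8 (electronic energy), 65.2 (zero-point energy added), 65.7 (enthalpy), 64.6 (free energy, harmonic, 1 atm), 64.7 (free energy, low modes after Grimme, 1 M). A move of the standard state from 1 atm to 1 M changes neither free-energy barrier: one species goes in and one saddle point comes out in each reaction. Apart from the standard state, the last step moves the first reaction's barrier by 0.0 and the second's by +0.1 kcal/mol: the low modes' treatment after Grimme.

Read off the drawings, the two reactions are alike in several points. Each takes a single ring compound and turns it into a single isomer. Each cuts one bond of the ring at a carbon that holds a double bond to a heteroatom outside the ring, the carbonyl carbon in one case and the imine carbon in the other. Each ends with a new double bond between a carbon and a heteroatom. They part in much else. The ketone holds two oxygen atoms and has its hydrogens on carbon alone; the five-membered ring compound holds three nitrogen atoms, and four of its seven hydrogens sit on nitrogen. The ketone ends as an open chain with formal charges, whereas the nitrogen compound ends with a ring again, three-membered, and with all atoms drawn neutral. In the ketone a hydrogen changes its place from one carbon to another; in the nitrogen compound the bond that forms joins two carbon atoms, and every hydrogen is found on the atom that held it at the start.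

On the question of hydrogen, in the first reaction a hydrogen is among the atoms whose bonds form or break, in the second reaction none is; both start from one molecule and end as one. For the ring opening in which H5 goes from C5 to C3, the first reaction's zero-point step, -2.3 kcal/mol, lies above the last tenth of the 830 reactions from one molecule, where a hydrogen goes from carbon to carbon: median -3.7, first and last tenth -5.2 and -2.7 kcal/mol. In the ring contraction, with C1, C4, C6 and N10 as the reacting atoms, among the 2,894 reactions from one molecule with no hydrogen among the atoms whose bonds form or break, whose changing bonds close a ring of four, the zero-point step has a median of -1.9 and its first and last tenth at -3.3 and -0.8 kcal/mol: the second reaction's, -3.6 kcal/mol, lies below the first. Across the pair of ring opening and ring contraction, with zero-point energy the second reaction's barrier changes by -3.6 and the first reaction's by -2.3 kcal/mol: the lower step, by 1.3 kcal/mol, is the second reaction's. Of the four bonds to hydrogen in the cyclic ketone, C5-H5 breaks, and above 2,500 cm-1 the first reaction has four modes in the reactant and three at the saddle point, the second seven and seven; in both the first count equals the number of bonds to hydrogen atoms; C5-H5, the one bond to hydrogen that breaks in the first reaction, stands beside one such mode that is missing at its saddle point; the second reaction has no bond to hydrogen that breaks and keeps every such mode. For the hydrogen shift next to the skeletal rearrangement, the first reaction's zero-point step has -4.1 from the modes above 2,500 cm-1 and +1.8 kcal/mol from all other modes together, the second's +0.2 and -3.8 kcal/mol: the part of the modes above 2,500 cm-1 is the lower in the first reaction, by 4.3 kcal/mol. In the five-membered ring compound, whose seven bonds to hydrogen all stand in the product too, the second reaction loses no such mode; there all other modes together take 3.8 kcal/mol. Within the pair of hydrogen shift and skeletal rearrangement, the zero-point step is not the lower where a hydrogen is among the atoms whose bonds form or break: against the run of pairs of this kind, of which 79 in 100 show it. Lastly, for the ketone that opens and the five-membered ring that contracts, the second reaction's barrier is the higher by 2.2 kcal/mol in electronic energy; in free energy (low modes after Grimme, 1 M) no more than 1.0 kcal/mol lies between the two.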